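Two bonds have to be made in `C[N-:8][N+:7]#[C:2]c1ccc([N+](=O)[O-])cc1.C[N:5]=[CH2:6]>>C[N:8]1[N:7]=[C:2](c2ccc([N+](=O)[O-])cc2)[N:5](C)[CH2:6]1`: C2-N5 and N8-C6. Nothing is drawn as breaking outright, though N5-C6 drops to a single bond and C2-N7 to a double bond, and the product holds a ring of five atoms. That drawing carries a 4-nitrophenyl group on C2. Now take `C[N-:8][N+:7]#[C:2]C(C)(C)C`, with a tert-butyl group on that same carbon, and the same partner `[CH2:6]=[N:5]C`. The change sits directly on an atom that gains a new bond, while N8 and C6, the atoms of the other new bond, carry the same groups in both drawings.

A sceptic wants three things settled about this change. What happens to the barrier? What happens at each of the two new bonds at the transition state? And where does each reaction end?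

Unless something else is named, an energy here is an electronic energy at ωB97M-V/def2-TZVP on geometries from B3LYP-D3(BJ)/def2-SVP in the gas phase and a barrier is counted from the separated molecules. What does the swap of groups do to the barrier? In the calculation, going from the 4-nitrophenyl member to the tert-butyl member raises the barrier in electronic energy above the separated molecules at ωB97M-V/def2-TZVP//B3LYP-D3(BJ)/def2-SVP in the gas phase by 1.8 kcal/mol, from 0.8 kcal/mol to 2.6 kcal/mol.

A barrier alone leaves the saddle points themselves unexamined. Any talk of how far a bond has come needs a measure: the bond orders are of Wiberg's kind, in the IAO basis, at B3LYP-D3(BJ)/def2-SVP. Where on the path do the two saddle points stand? The transition state is early in both members.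

The group stands on C2, and the bond to examine is C2-N5. Has the change of group altered the new bond at that very atom? In the optimised structures, the two members are about the same in the C2-N5 distance and the share of its change in bond order that C2-N5 has made, all at the transition state.

N8-C6 is the other new bond, and the group stands on neither of its atoms. How long is it in each member? N8-C6 at the transition state of the tert-butyl member, 2.43 Å, is shorter than that bond at the transition state of the 4-nitrophenyl member, 2.60 Å. Length is one measure and bond order another, and a sceptic asks for both. How far has N8-C6 come in each? The share of its change in bond order that N8-C6 has made at the transition state of the tert-butyl member, 18%, is larger than that at the transition state of the 4-nitrophenyl member, 12%.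

That leaves the far side of the path, the finished ring. For the end of the step, the reaction energy in electronic energy between the separate, relaxed molecules of the two sides at ωB97M-V/def2-TZVP//B3LYP-D3(BJ)/def2-SVP in the gas phase for the tert-butyl member, -65.5 kcal/mol, is higher than that for the 4-nitrophenyl member, -68.4 kcal/mol.

Does the N8-C6 distance at the transition state go along with the barrier here?

In this pair the lower barrier in electronic energy above the separated molecules at ωB97M-V/def2-TZVP//B3LYP-D3(BJ)/def2-SVP in the gas phase goes with the longer N8-C6 distance at the transition state.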